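`CC(C)/[CH:2]=[S+:1]/[O-:3].C[C:6](C)=[CH:7]C=O`

Look at the ring of five reacting atoms at the saddle point, which runs S1, O3, C6, C7, C2 and back to S1. Those atoms come from two molecules, and here is the step as drawn: `CC(C)/[CH:2]=[S+:1]/[O-:3].C[C:6](C)=[CH:7]C=O>>CC(C)[C@@H:2]1[S:1][O:3][C:6](C)(C)[C@H:7]1C=O`. The step drawn here, read from left to right, is a 1,3-dipolar cycloaddition of a sulfine (a thiocarbonyl oxide) to an alkene.

What can you read off the structures? On the left, C2 carries an isopropyl group and a hydrogen and is doubly bonded to S1. S1 carries O3, with a positive formal charge on S1 and a negative one on O3. In the partner, C6 bears two methyl groups, C7 bears a hydrogen and the aldehyde group, and a double bond joins C6 and C7. Which bonds must change? Two bonds form: C2-C7 and O3-C6. C2-S1 drops to a single bond. C7-C6 drops to a single bond. The saddle point in the calculation is exo, with the aldehyde's carbonyl group s-trans to the reacting C6-C7 double bond.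

The saddle point and the minima on both sides were optimised at B3LYP-D3(BJ)/def2-SVP, and each other level you meet today is a single point on those geometries. How high is the barrier, then, and what does each level give for it? What is the reaction energy at each?

The level is B3LYP-D3(BJ)/def2-SVP in the gas phase and the energies are given in electronic energy, unless something else is named; a barrier is counted from the separated molecules. How high is the climb? The optimised structures give a 3.5 kcal/mol barrier in electronic energy above the separated molecules at B3LYP-D3(BJ)/def2-SVP in the gas phase. For the whole step, the calculation has a reaction energy in electronic energy between the separate, relaxed molecules of the two sides at B3LYP-D3(BJ)/def2-SVP in the gas phase that comes to -41.7 kcal/mol.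

Now take the level whose name opens the same way. Here you find a 15.7 kcal/mol barrier in electronic energy above the separated molecules at B3LYP/6-31G(d)//B3LYP-D3(BJ)/def2-SVP in the gas phase. Set against B3LYP-D3(BJ)/def2-SVP, B3LYP/6-31G(d)//B3LYP-D3(BJ)/def2-SVP raises the barrier, counted from the separated molecules, by 12.2 kcal/mol, both in electronic energy in the gas phase. The whole step there comes with a reaction energy in electronic energy between the separate, relaxed molecules of the two sides at B3LYP/6-31G(d)//B3LYP-D3(BJ)/def2-SVP in the gas phase that comes to -28.9 kcal/mol.

And the remaining level? Its single point yields a 3.3 kcal/mol barrier in electronic energy above the separated molecules at PBE0-D3(BJ)/def2-SVP//B3LYP-D3(BJ)/def2-SVP in the gas phase, and for the whole step you have a reaction energy in electronic energy between the separate, relaxed molecules of the two sides at PBE0-D3(BJ)/def2-SVP//B3LYP-D3(BJ)/def2-SVP in the gas phase that comes to -48.8 kcal/mol. Finally, the shift for this one: set against B3LYP-D3(BJ)/def2-SVP, PBE0-D3(BJ)/def2-SVP//B3LYP-D3(BJ)/def2-SVP moves the barrier, counted from the separated molecules, by 0.2 kcal/mol, which counts as about the same, both in electronic energy in the gas phase. Outside that comparison, ωB97M-V/def2-TZVP, which benchmarks usually find more accurate, gives this step a barrier of 13.8 kcal/mol and a reaction energy of -35.7 kcal/mol on the same geometries.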